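`FC(F)(F)[C:1]([CH:2]=[CH2:9])=[CH2:7].C1CC1[CH:6]=[O:3]`

Six atoms make up the ring in which the bonds change: C7, C1, C2 and C9 come from the diene `FC(F)(F)[C:1]([CH:2]=[CH2:9])=[CH2:7]`, and C6 and O3 come from the aldehyde `C1CC1[CH:6]=[O:3]`. The path taken here is the endo one. The diene is an open chain of four carbons, with one double bond between C1 and C7, another between C2 and C9, and a single bond between C1 and C2. C7 and C9 are its two methylene ends. C1 carries the trifluoromethyl group, and C2 carries one hydrogen. In the aldehyde, C6 is double-bonded to O3 and carries one hydrogen and the cyclopropyl group.

Each end of the diene finds a partner in the aldehyde. C9-C6 forms at the carbon end of the aldehyde, and C7-O3 forms at its oxygen end. Around the ring, C9-C2 drops to a single bond, C1-C7 drops to a single bond, and C6-O3 drops to a single bond. C2-C1 rises to a double bond. No atom leaves either molecule, and no hydrogen moves.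

Both substituents stand directly on ring atoms: the trifluoromethyl group on C1 and the cyclopropyl group on C6, which is a reacting carbon of the aldehyde. The product is `FC(F)(F)[C:1]1=[CH:2][CH2:9][C@H:6](C2CC2)[O:3][CH2:7]1`, a six-membered ring of five carbons and one oxygen. Going round from O3, there is C7, now a methylene group, then C1, still bearing the trifluoromethyl group and double-bonded to C2. C9 is the second methylene group of the ring. C6 closes the circuit back to O3, still bearing its hydrogen and the intact cyclopropyl group, and it is drawn with one defined configuration. The two substituents end up three bonds apart, whichever way round the ring one counts.

For this reaction's class there is a card, counted over 30 reactions that we computed ourselves; as drawn, each is a hetero-Diels-Alder reaction of a diene with a heterodienophile, and each has a path that joins its two ends; all of them are computed here along the path that takes the endo approach, and pair a 2-substituted open-chain diene with an aliphatic aldehyde. The level is ωB97M-V/def2-TZVP//B3LYP-D3(BJ)/def2-SVP in the gas phase, the energies are electronic, and a barrier counts from the separated molecules. Eight of ten barriers of the card lie between 19.1 kcal/mol and 29.4 kcal/mol; the median is 27.0 kcal/mol. With each member left out in turn, the median of the others misses its barrier by 2.6 kcal/mol on the mean and comes within two kcal/mol for 60% of them. Left out in its turn, this reaction is given 27.0 kcal/mol. The calculation gives a barrier of 26.2 kcal/mol. Against the card's middle eight tenths this barrier lies inside the span. At 0.8 kcal/mol too high, the estimate's miss is smaller than the card's mean error of 2.6 kcal/mol. At the saddle point, C9-C6 measures 2.03 Å to 2.10 Å in eight of ten of the card's reactions, 2.06 Å by the card's estimate and 2.10 Å in the calculation; C7-O3 measures 1.95 Å to 2.04 Å in eight of ten of the card's reactions, 2.00 Å by the card's estimate and 1.93 Å in the calculation. The saddle point is central, judged by how far the bond changes have come.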